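Student: When this borane meets this alkyne, do the boron and the hydrogen arrive together?

Tutor: What does the saddle point between the two ends look like? Start from the drawing: `Fc1ccc(C[C:4]#[CH:6])cc1.C[BH:1]C>>C[B:1](C)/[CH:6]=[CH:4]/Cc1ccc(F)cc1`. As drawn, from left to right, this step is a hydroboration of an alkyne by a free monomeric borane, boron and hydrogen adding to one side over four centres. Partner A is `[CH:6]#[C:4]Cc1ccc(F)cc1`, which bears C4 and C6, and partner B is `C[BH:1]C`, which bears B1 and H1.

C6 is the end carbon of the triple bond and carries a hydrogen. C4, the inner carbon, carries a methylene group joined to a benzene ring, and that ring bears fluorine opposite the methylene group. B1 carries two methyl groups and H1. Across the arrow, C6-B1 forms, C4-H1 forms and B1-H1 breaks. C6-C4 is drawn triple on the left and double on the right.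

Does the path stop at an intermediate? How long are these bonds at the saddle point? How high is it?

Take the path itself: the path runs in one stage. A word on terms: by bond order is meant the Wiberg bond order in the IAO basis, by charge the IAO charge, at B3LYP-D3(BJ)/def2-SVP. The optimised saddle point has C6-B1 at 1.77 Å and C4-H1 at 1.87 Å and B1-H1 at 1.25 Å at the transition state. At the ends of the path stand B1-H1 measuring 1.22 Å at the reactant end of the path, C6-B1 measuring 1.56 Å at the product end of the path and C4-H1 measuring 1.10 Å.

Now your question: how far has each new bond come? C6-B1 has covered 50% of the way to its product bond order at the transition state, and C4-H1 has covered 12% of the way to its product bond order. Along the path C4-H1 lags behind C6-B1. Where does the saddle point stand between the two ends? The three forming and breaking bonds have made 27% of their change in bond order on average at the transition state, and this is an early transition state.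

Which partner gives electrons on the way there? Partner A has given up 0.25 e of charge at the transition state, and partner B has taken up 0.25 e of charge at the transition state. The calculation has B1 with a charge of 0.21 e at the reactant end of the path and B1 with a charge of 0.02 e at the transition state.

Now the climb. Unless something else is named, an energy here is an electronic energy at ωB97M-V/def2-TZVP on geometries from B3LYP-D3(BJ)/def2-SVP in the gas phase and a barrier is counted from the separated molecules. The saddle point carries a barrier of 0.6 kcal/mol at ωB97M-V/def2-TZVP//B3LYP-D3(BJ)/def2-SVP in the gas phase, in electronic energy, above the separated molecules. Beside it stands a barrier of 6.4 kcal/mol at ωB97M-V/def2-TZVP//B3LYP-D3(BJ)/def2-SVP in the gas phase, in electronic energy, above the complex of the two partners.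

What does it cost to bend each partner into shape? The electronic distortion energy of partner B at B3LYP-D3(BJ)/def2-SVP in the gas phase, 19.6 kcal/mol, is larger than that of partner A, 6.5 kcal/mol. The contact between the two brings an electronic interaction energy of -26.9 kcal/mol between the two distorted partners at the transition state at B3LYP-D3(BJ)/def2-SVP in the gas phase.

And where does the step end? It ends with a -51.7 kcal/mol reaction energy at ωB97M-V/def2-TZVP//B3LYP-D3(BJ)/def2-SVP in the gas phase, in electronic energy, between the separate, relaxed molecules of the two sides.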